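`O=c1o[cH:8][cH:4][cH:5][cH:2]1.COC(OC)[CH:6]=[CH2:9]>>COC(OC)[C@H:6]1[C@@H:2]2C(=O)O[C@@H:8]([CH:4]=[CH:5]2)[CH2:9]1`

`O=c1o[cH:8][cH:4][cH:5][cH:2]1.Cc1ccc([CH:6]=[CH2:9])cc1>>Cc1ccc([C@H:6]2[C@@H:2]3C(=O)O[C@@H:8]([CH:4]=[CH:5]3)[CH2:9]2)cc1`

Read from left to right, both reactions drawn here are of one class: each is a Diels-Alder reaction of a 2-pyrone with an alkene.

Both the dimethoxymethyl member and the 4-methylphenyl member start from the same pyrone, a ring of carbons closed by an oxygen atom, with a carbonyl group next to that ring oxygen. Its diene runs C2, C5, C4, C8: C2 sits beside the carbonyl carbon and C8 beside the ring oxygen. The partner in each case is an alkene with one group on it, C6 double-bonded to C9, and C9 is a plain methylene end. In both reactions two bonds form, C2-C6 and C8-C9, and no bond breaks as drawn. C5-C4 rises to a double bond. C2-C5 and C4-C8 each drop to a single bond, and C6-C9 drops to a single bond too. The one change is the group on C6, an atom that gains a bond. In the dimethoxymethyl member, C6 carries a carbon with one hydrogen and two methoxy groups. In the 4-methylphenyl member, C6 carries a benzene ring with a methyl group para to C6. Each product is a bridged bicycle with C2 and C8 as bridgeheads. Three bridges join them: the carbonyl carbon with the ring oxygen, the new C5-C4 double bond, and the C6-C9 link, which holds the group on C6.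

The level and the medium stay the same throughout: B3LYP-D3(BJ)/def2-SVP, in the gas phase; both kinds of energy rest on the geometries computed at B3LYP-D3(BJ)/def2-SVP, and the harmonic frequencies are computed there too; no lower barrier is named where the two lie within 1.0 kcal/mol; the two barriers have the same kind of zero: the separated molecules; the zero-point-corrected energy is the electronic energy plus the zero-point energy of the harmonic vibrations.

In electronic energy, the dimethoxymethyl member has a barrier of 14.6 kcal/mol and the 4-methylphenyl member one of 13.3 kcal/mol; between the two lies a gap of 1.3 kcal/mol, the 4-methylphenyl member being the lower.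

The dimethoxymethyl member comes to a barrier of 16.2 kcal/mol in the zero-point-corrected energy, the 4-methylphenyl member to one of 14.7 kcal/mol, a gap of 1.5 kcal/mol with the 4-methylphenyl member as the lower.

The barriers move by +1.6 kcal/mol for the dimethoxymethyl member and by +1.4 kcal/mol for the 4-methylphenyl member between electronic energy and the zero-point-corrected energy; the gap between the two, counted as the 4-methylphenyl member's barrier less the dimethoxymethyl member's, changes from -1.3 kcal/mol to -1.5 kcal/mol, by 0.2 kcal/mol.

For the 178 pairs counted in this class, which 125 reactions make up, a gap moves by 0.1 kcal/mol in the median where a barrier moves by 1.5 kcal/mol (sizes alone), and by 0.2 kcal/mol or less in eight pairs of ten; among the 128 pairs with a called gap in electronic energy the order is the same in the zero-point-corrected energy for 126, the other way round for none and too close to call for 2; this pair is among those counted.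

If a further pair of this class is in question, the gap in electronic energy stands for the gap in the zero-point-corrected energy, give or take 0.2 kcal/mol in eight cases of ten; against a gap's 0.1 kcal/mol, a barrier's own median move is 1.5 kcal/mol: twice as much or more; these numbers are on the change of the kind of energy alone, not on how true the harmonic treatment is.

For this pair the gap's move is 0.2 kcal/mol: within the 0.2 kcal/mol that covers eight cases of ten; and the order stands: the lower barrier is the 4-methylphenyl member's in electronic energy and in the zero-point-corrected energy.

How often such an estimate holds was counted on some computed cases of the class; for further cases it may hold less often.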